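Notes to self on one step, structures first: `O=CC[N:4]1CCCC1.COC(=O)[CH2:1][Br:3]>>COC(=O)[CH2:1][N+:4]1(CC=O)CCCC1.[Br-:3]`. The amine partner carries a saturated five-membered ring with one nitrogen in it. That nitrogen is N4, and its three substituents are two ring carbons and a methylene arm that ends in an aldehyde group. The other partner is a methyl ester. C1 is a methylene carbon with two neighbours that matter here: the ester carbonyl carbon and Br3. On the right, N4 bears four carbon substituents and a formal positive charge, and Br3 stands alone as bromide with a negative charge. So N4-C1 forms and C1-Br3 breaks, and two neutral molecules become a pair of ions.

As drawn, from left to right, this step is a Menshutkin reaction (an amine with an alkyl halide).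

The forecaster reasoned that a primary carbon would give the lone pair of N4 an easy approach. It argued that the neighbouring ester carbonyl would delocalize the charge building on C1. Bromide was expected to be a good leaving group, and its charge should be well solvated. These factors should pull the barrier below that of an unactivated primary bromide. The forecaster judged that the five-membered ring would leave the lone pair exposed. The aldehyde on the arm should cost N4 only a little nucleophilicity. The forecaster expected the reaction to be clearly downhill once the ions were solvated. It reasoned that the strong new carbon-nitrogen bond would pay for this, and that the separated ions would limit how far down it could go.

How high is the climb, and from where is it counted? Note to self: every barrier below names its own zero, so read that first. What follows is electronic energy at ωB97M-V/def2-TZVP on geometries from B3LYP-D3(BJ)/ma-def2-SVP (with p functions on hydrogen) in a conductor-like polarizable continuum model of acetonitrile wherever nothing else is named, with each barrier counted from the separated molecules; the geometries were optimised in that medium too. The calculation gives a barrier in electronic energy above the separated molecules at ωB97M-V/def2-TZVP//B3LYP-D3(BJ)/ma-def2-SVP (with p functions on hydrogen) in a conductor-like polarizable continuum model of acetonitrile that comes to 10.5 kcal/mol. Concerning that climb, the blind forecast of 15.0 kcal/mol for the barrier in electronic energy above the separated molecules at ωB97M-V/def2-TZVP//B3LYP-D3(BJ)/ma-def2-SVP (with p functions on hydrogen) in a conductor-like polarizable continuum model of acetonitrile was 4.5 kcal/mol too high.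

The other starting point is the complex that the two partners form at the reactant end of the path. The computed saddle point then stands at a barrier in electronic energy above the complex of the two partners at ωB97M-V/def2-TZVP//B3LYP-D3(BJ)/ma-def2-SVP (with p functions on hydrogen) in a conductor-like polarizable continuum model of acetonitrile that comes to 15.0 kcal/mol. The geometry's own level has the same two zeros. Counted from the complex of the two partners the barrier in electronic energy at B3LYP-D3(BJ)/ma-def2-SVP (with p functions on hydrogen) in a conductor-like polarizable continuum model of acetonitrile is 6.3 kcal/mol higher than counted from the separated molecules. The depth of the complex is no sharp number here: in a double-zeta basis close partners borrow each other's basis functions, and that lowers both the complex and the transition state by a few kcal/mol against the separated molecules.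

Next question: what do other levels give on the very same structures? On the geometries optimised at B3LYP-D3(BJ)/ma-def2-SVP (with p functions on hydrogen), the saddle point's and those of the minima on both sides, the barrier in electronic energy above the separated molecules in a conductor-like polarizable continuum model of acetonitrile comes to 2.6 kcal/mol at B3LYP-D3(BJ)/ma-def2-SVP (with p functions on hydrogen), 7.8 kcal/mol at PBE0-D3(BJ)/def2-TZVP, 11.1 kcal/mol at ωB97X-D/def2-TZVP and 10.5 kcal/mol at ωB97M-V/def2-TZVP.

Where does the step lead? The path has a -20.4 kcal/mol reaction energy in electronic energy between the minima at the two ends of the path at ωB97M-V/def2-TZVP//B3LYP-D3(BJ)/ma-def2-SVP (with p functions on hydrogen) in a conductor-like polarizable continuum model of acetonitrile. The same path has a -21.4 kcal/mol reaction energy in electronic energy between the minima at the two ends of the path at B3LYP-D3(BJ)/ma-def2-SVP (with p functions on hydrogen) in a conductor-like polarizable continuum model of acetonitrile. The step has a -19.8 kcal/mol reaction energy in electronic energy between the separate, relaxed molecules of the two sides at ωB97M-V/def2-TZVP//B3LYP-D3(BJ)/ma-def2-SVP (with p functions on hydrogen) in a conductor-like polarizable continuum model of acetonitrile. The blind forecast of -14.0 kcal/mol for the reaction energy in electronic energy between the separate, relaxed molecules of the two sides at ωB97M-V/def2-TZVP//B3LYP-D3(BJ)/ma-def2-SVP (with p functions on hydrogen) in a conductor-like polarizable continuum model of acetonitrile was 5.8 kcal/mol too high.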